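I start with what is drawn. `Br[C:8]#[N+:3][O-:7].CC(C)[C:5](C)=[CH2:4]>>CC(C)[C@:5]1(C)[O:7][N:3]=[C:8](Br)[CH2:4]1` C8 carries a bromine and is triply bonded to N3. N3 carries O7, and O7 bears the negative formal charge. On the other partner, C4 is an unsubstituted methylene end. C5 carries a methyl group and an isopropyl group. I commit to the bond changes. C8-C4 forms. O7-C5 forms. C4-C5 drops to a single bond. C8-N3 is drawn triple on the left and double on the right. A ring of five atoms closes.

The step drawn here, read from left to right, is a 1,3-dipolar cycloaddition of a nitrile oxide to an alkene.

Now the height of the climb. From the structures one would expect the two alkyl groups on C5 to make the alkene more nucleophilic. The forecaster reasoned that the bromine would lower the frontier orbitals of the dipole and help that interaction. The forecaster thought the groups on C5 would push the barrier up. The linear dipole would have to bend on the way to the saddle point. The gas phase should offer no solvent stabilisation.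

Then the energy of the whole step. The forecaster expected the step to run strongly downhill. It reasoned that two pi bonds would be exchanged for two new sigma bonds. The new ring should carry only a small penalty. The quaternary centre at C5 should slightly reduce the gain.

I need a number now. Unless something else is named, an energy here is an electronic energy at ωB97M-V/def2-TZVP on geometries from B3LYP-D3(BJ)/def2-SVP in the gas phase and a barrier is counted from the separated molecules. In the calculation the climb comes out as a barrier of 8.7 kcal/mol above the separated molecules, in electronic energy at ωB97M-V/def2-TZVP//B3LYP-D3(BJ)/def2-SVP in the gas phase. The blind forecast of 13.5 kcal/mol for the barrier in electronic energy above the separated molecules at ωB97M-V/def2-TZVP//B3LYP-D3(BJ)/def2-SVP in the gas phase came out 4.8 kcal/mol too high.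

From where do I count? The two partners can also sit in a complex. Starting there, the calculation has a barrier of 13.3 kcal/mol above the complex of the two partners, in electronic energy at ωB97M-V/def2-TZVP//B3LYP-D3(BJ)/def2-SVP in the gas phase. Counted from the complex of the two partners the barrier in electronic energy at B3LYP-D3(BJ)/def2-SVP in the gas phase is 6.5 kcal/mol higher than counted from the separated molecules. One caution: in a basis of this size each partner borrows the other's basis functions once the two are close, which lowers the complex and the transition state by a few kcal/mol against the separated molecules (basis-set superposition).

Next I hold the structures fixed and change the method. Here one set of structures, the saddle point and the minima on both sides as optimised at B3LYP-D3(BJ)/def2-SVP, gives a barrier in electronic energy above the separated molecules in the gas phase of 3.6 kcal/mol at B3LYP-D3(BJ)/def2-SVP, 7.0 kcal/mol at M06-2X/6-31G(d), 6.5 kcal/mol at PBE0-D3(BJ)/def2-TZVP, 8.2 kcal/mol at ωB97X-D/def2-SVP and 8.7 kcal/mol at ωB97M-V/def2-TZVP. I set each one against the starting method. From B3LYP-D3(BJ)/def2-SVP to M06-2X/6-31G(d)//B3LYP-D3(BJ)/def2-SVP the barrier, counted from the separated molecules, rises by 3.4 kcal/mol; both barriers are in electronic energy in the gas phase. Next, from B3LYP-D3(BJ)/def2-SVP to PBE0-D3(BJ)/def2-TZVP//B3LYP-D3(BJ)/def2-SVP the barrier, counted from the separated molecules, rises by 2.9 kcal/mol; both barriers are in electronic energy in the gas phase. And from B3LYP-D3(BJ)/def2-SVP to ωB97X-D/def2-SVP//B3LYP-D3(BJ)/def2-SVP the barrier, counted from the separated molecules, rises by 4.6 kcal/mol; both barriers are in electronic energy in the gas phase.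

I switch on a continuum. Going from the gas phase to a conductor-like polarizable continuum model of acetonitrile at B3LYP-D3(BJ)/def2-SVP, in electronic energy, raises the barrier, counted from the separated molecules, by 1.7 kcal/mol. I swap the model, and going from the gas phase to the SMD (solvation model based on density) continuum model of acetonitrile at B3LYP-D3(BJ)/def2-SVP, in electronic energy, moves the barrier, counted from the separated molecules, by 0.6 kcal/mol: the two values count as about the same. Now the other solvent: going from the gas phase to a conductor-like polarizable continuum model of toluene at B3LYP-D3(BJ)/def2-SVP, in electronic energy, moves the barrier, counted from the separated molecules, by 0.9 kcal/mol: the two values count as about the same. And its second model: going from the gas phase to the SMD (solvation model based on density) continuum model of toluene at B3LYP-D3(BJ)/def2-SVP, in electronic energy, moves the barrier, counted from the separated molecules, by 0.6 kcal/mol: the two values count as about the same.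

Where does the step lead? The path shows a -57.2 kcal/mol reaction energy between the minima at the two ends of the path, in electronic energy at ωB97M-V/def2-TZVP//B3LYP-D3(BJ)/def2-SVP in the gas phase. It also shows a -48.1 kcal/mol reaction energy between the minima at the two ends of the path, in electronic energy at B3LYP-D3(BJ)/def2-SVP in the gas phase. The step has a -61.8 kcal/mol reaction energy between the separate, relaxed molecules of the two sides, in electronic energy at ωB97M-V/def2-TZVP//B3LYP-D3(BJ)/def2-SVP in the gas phase. The blind forecast of -48.0 kcal/mol for the reaction energy in electronic energy between the separate, relaxed molecules of the two sides at ωB97M-V/def2-TZVP//B3LYP-D3(BJ)/def2-SVP in the gas phase came out 13.8 kcal/mol too high.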